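`Br/[CH:8]=[CH:4]/[CH:6]=[CH2:5].CCC(=O)[C:1](C)=[CH2:3]`

We begin with the ring in which the bonds change: at the saddle point the reacting atoms C8, C4, C6, C5, C3 and C1 form a ring of six atoms, and this is the step we are putting on the board: `Br/[CH:8]=[CH:4]/[CH:6]=[CH2:5].CCC(=O)[C:1](C)=[CH2:3]>>CCC(=O)[C@:1]1(C)[C@@H:8](Br)[CH:4]=[CH:6][CH2:5][CH2:3]1`. The step drawn here, read from left to right, is a Diels-Alder reaction.

Let us read the structures slowly. In `[CH2:5]=[CH:6]/[CH:4]=[CH:8]/Br` a chain runs from C8, which carries the bromine, through C4 and C6 to the methylene end C5. The partner `[CH2:3]=[C:1](C)C(=O)CC` has C1 bearing a methyl group and the propanoyl group, with C3 as its methylene end. Two bonds form, C5-C3 and C8-C1. C6-C4 rises to a double bond, and C4-C8, C5-C6 and C3-C1 each drop to a single bond. The drawn product `CCC(=O)[C@@:1]1(C)[CH2:3][CH2:5][CH:6]=[CH:4][C@@H:8]1Br` has a six-membered ring, with the bromine on C8 and the methyl and propanoyl groups on the neighbouring C1. The saddle point in front of us is exo, with propanoyl as the reference group, and the propanoyl carbonyl group is s-cis to the reacting C3-C1 double bond.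

Its structure and the minima on both sides were optimised at B3LYP-D3(BJ)/def2-SVP, and every other level we meet here is a single point on those geometries. How high does the saddle point stand? What is the reaction energy? And how far do these two numbers differ from level to level?

Here the level is B3LYP-D3(BJ)/def2-SVP in the gas phase, energies are told in electronic energy and a barrier is measured from the separated molecules, save where something else is named. The saddle point comes with an 8.8 kcal/mol barrier above the separated molecules, in electronic energy at B3LYP-D3(BJ)/def2-SVP in the gas phase. Between the two sides of the board the calculation has a reaction energy that comes to -45.0 kcal/mol between the separate, relaxed molecules of the two sides, in electronic energy at B3LYP-D3(BJ)/def2-SVP in the gas phase.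

Now we hold on to the name of the functional and change only the basis set. What does the saddle point cost there? On those geometries we write a 13.2 kcal/mol barrier above the separated molecules, in electronic energy at B3LYP-D3(BJ)/def2-TZVP//B3LYP-D3(BJ)/def2-SVP in the gas phase. For the two sides we write down a reaction energy that comes to -37.3 kcal/mol between the separate, relaxed molecules of the two sides, in electronic energy at B3LYP-D3(BJ)/def2-TZVP//B3LYP-D3(BJ)/def2-SVP in the gas phase. With B3LYP-D3(BJ)/def2-SVP as the reference, B3LYP-D3(BJ)/def2-TZVP//B3LYP-D3(BJ)/def2-SVP gives a barrier, counted from the separated molecules, that is 4.4 kcal/mol higher, in electronic energy in the gas phase.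

Next we change functional and basis set at once. How high is the saddle point now? On the same geometries the board carries a 12.7 kcal/mol barrier above the separated molecules, in electronic energy at M06-2X/6-31G(d)//B3LYP-D3(BJ)/def2-SVP in the gas phase. The two sides of the step stand at a reaction energy that comes to -50.1 kcal/mol between the separate, relaxed molecules of the two sides, in electronic energy at M06-2X/6-31G(d)//B3LYP-D3(BJ)/def2-SVP in the gas phase. With B3LYP-D3(BJ)/def2-SVP as the reference, M06-2X/6-31G(d)//B3LYP-D3(BJ)/def2-SVP gives a barrier, counted from the separated molecules, that is 3.9 kcal/mol higher, in electronic energy in the gas phase.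

Last we go back to the basis set of the optimisation and put another functional on it. What goes on the board this time? For the saddle point we write a 13.2 kcal/mol barrier above the separated molecules, in electronic energy at ωB97X-D/def2-SVP//B3LYP-D3(BJ)/def2-SVP in the gas phase. Beside it goes a reaction energy that comes to -51.4 kcal/mol between the separate, relaxed molecules of the two sides, in electronic energy at ωB97X-D/def2-SVP//B3LYP-D3(BJ)/def2-SVP in the gas phase. With B3LYP-D3(BJ)/def2-SVP as the reference, ωB97X-D/def2-SVP//B3LYP-D3(BJ)/def2-SVP gives a barrier, counted from the separated molecules, that is 4.4 kcal/mol higher, in electronic energy in the gas phase. Outside that comparison, for steps of this kind the more reliable ωB97M-V/def2-TZVP puts the reaction energy about 10 kcal/mol lower than B3LYP-D3(BJ)/def2-TZVP does, which would make it about -47 kcal/mol for this step. ωB97M-V/def2-TZVP also gives this step a barrier of 16.9 kcal/mol.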